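`[CH:2]#[N+:7][NH-:5].C[Si](C)(C)OC[C:6]#[CH:9]`

Start with what sits on the reacting atoms. In the nitrogen partner, C2 carries one hydrogen and a triple bond to N7. N7 holds the formal plus charge and is joined to N5, which carries one hydrogen and the formal minus charge. That partner has no other groups. The other partner is a terminal alkyne: C9 carries one hydrogen, and C6 carries a methylene group whose oxygen is capped by a trimethylsilyl group.

The step as drawn is `[CH:2]#[N+:7][NH-:5].C[Si](C)(C)OC[C:6]#[CH:9]>>C[Si](C)(C)OC[c:6]1[nH:5][n:7][cH:2][cH:9]1`.

The step drawn here, read from left to right, is a 1,3-dipolar cycloaddition of a nitrile imine to an alkyne.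

Two new bonds have to be made: C2-C9 forms and N5-C6 forms. The drawing pairs the hydrogen-bearing alkyne carbon with the carbon of the nitrogen partner, and the alkyne carbon with the side chain with the nitrogen that carries hydrogen. The silyl ether side chain stays intact on C6. The product has a ring of five atoms: C6, N5, N7, C2 and C9.

The saddle point and the minima on both sides were optimised at B3LYP-D3(BJ)/def2-SVP, and every other level here is a single point on those geometries. How high is the barrier at that level? What does each of the other levels give for this same saddle point? And how far does each of those values stand from the first one?

What follows is electronic energy at B3LYP-D3(BJ)/def2-SVP in the gas phase, with each barrier counted from the separated molecules, wherever nothing else is named. The two partners face a barrier of 2.5 kcal/mol at B3LYP-D3(BJ)/def2-SVP in the gas phase, in electronic energy, above the separated molecules. The first single point keeps the basis set and swaps the functional, and the calculation finds a barrier of 2.2 kcal/mol at PBE0-D3(BJ)/def2-SVP//B3LYP-D3(BJ)/def2-SVP in the gas phase, in electronic energy, above the separated molecules. The next one keeps that functional and moves to the triple-zeta basis set, which brings a barrier of 4.7 kcal/mol at PBE0-D3(BJ)/def2-TZVP//B3LYP-D3(BJ)/def2-SVP in the gas phase, in electronic energy, above the separated molecules. The last one stays on that basis set with a different functional, and there the two partners face a barrier of 6.2 kcal/mol at ωB97M-V/def2-TZVP//B3LYP-D3(BJ)/def2-SVP in the gas phase, in electronic energy, above the separated molecules.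

Now the whole reaction, from the two partners to the ring product. The level of the geometries has a -113.9 kcal/mol reaction energy at B3LYP-D3(BJ)/def2-SVP in the gas phase, in electronic energy, between the separate, relaxed molecules of the two sides. The first single point comes to a -124.8 kcal/mol reaction energy at PBE0-D3(BJ)/def2-SVP//B3LYP-D3(BJ)/def2-SVP in the gas phase, in electronic energy, between the separate, relaxed molecules of the two sides. The second brings a -117.5 kcal/mol reaction energy at PBE0-D3(BJ)/def2-TZVP//B3LYP-D3(BJ)/def2-SVP in the gas phase, in electronic energy, between the separate, relaxed molecules of the two sides. The third stands at a -114.4 kcal/mol reaction energy at ωB97M-V/def2-TZVP//B3LYP-D3(BJ)/def2-SVP in the gas phase, in electronic energy, between the separate, relaxed molecules of the two sides.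

Back to the saddle point, and to the distance of each single point from the level of the geometries. For the first of them, going from B3LYP-D3(BJ)/def2-SVP to PBE0-D3(BJ)/def2-SVP//B3LYP-D3(BJ)/def2-SVP, in electronic energy in the gas phase, moves the barrier, counted from the separated molecules, by 0.3 kcal/mol: the two values count as about the same. For the second, going from B3LYP-D3(BJ)/def2-SVP to PBE0-D3(BJ)/def2-TZVP//B3LYP-D3(BJ)/def2-SVP, in electronic energy in the gas phase, raises the barrier, counted from the separated molecules, by 2.2 kcal/mol. For the third, going from B3LYP-D3(BJ)/def2-SVP to ωB97M-V/def2-TZVP//B3LYP-D3(BJ)/def2-SVP, in electronic energy in the gas phase, raises the barrier, counted from the separated molecules, by 3.7 kcal/mol.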